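`O=c1o[cH:2][cH:6][cH:7][cH:3]1.C[C:8](C)=[CH2:4]>>C[C:8]1(C)[C@H:2]2OC(=O)[C@H:3]([CH:7]=[CH:6]2)[CH2:4]1`

`O=c1o[cH:2][cH:6][cH:7][cH:3]1.CC(C)[C:8](C)=[CH2:4]>>CC(C)[C@:8]1(C)[C@@H:2]2OC(=O)[C@@H:3]([CH:7]=[CH:6]2)[CH2:4]1`

The two reactions shown share their class: either one, taken from left to right as drawn, is a Diels-Alder reaction of a 2-pyrone with an alkene.

The single change between the two drawings is one group on C8: a methyl group in the methyl member, an isopropyl group in the isopropyl member. On the left-hand side of each reaction stand two molecules, the pyrone and an alkene with a methylene end at C4 and its double bond between C4 and C8. On the right-hand side stands one bridged bicyclic lactone, with C2 and C3 as its bridgeheads. That molecule has two bonds that the left-hand side lacks: C3-C4 forms, and C2-C8 forms. No bond is lost outright. C4-C8 drops to a single bond. C6-C2 drops to a single bond, and so does C3-C7. C7-C6 rises to a double bond. The changed group stands directly on C8, an atom whose bonds change, on both sides of the reaction. On the left-hand side C8 is a doubly bonded alkene carbon; on the right-hand side it is a saturated ring carbon bonded to C2 and C4. In the isopropyl member, C8 on the right-hand side carries four different groups and is drawn as a stereocentre.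

Two reaction energies within 1.0 kcal/mol of each other are too close to call; otherwise the more negative one is named as the lower; only the kind of energy changes; level and medium stay B3LYP-D3(BJ)/def2-SVP and the gas phase; the same structures, optimised at B3LYP-D3(BJ)/def2-SVP, are used for both kinds of energy, and the harmonic frequencies come from that level; for both members the reaction energy is taken between the separate, relaxed molecules of the two sides, right-hand side less left-hand side; the conditions behind a free energy are an ideal gas at 1 atm for each molecule, and 298.15 K; two molecules end as one in both reactions: translation and rotation are given up for vibration, a loss of entropy that the free energy counts and the electronic energy does not.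

In electronic energy the reaction energy of the methyl member is -24.1 kcal/mol and that of the isopropyl member -23.2 kcal/mol: a difference of 0.9 kcal/mol, too close to call.

Taken in free energy, the reaction energy is -5.4 kcal/mol in the methyl member's case and -3.2 kcal/mol in the isopropyl member's; the two differ by 2.2 kcal/mol, with the methyl member the lower.

The difference, the isopropyl member's reaction energy less the methyl member's, is itself a reaction energy: that of a formal exchange, the isopropyl member's reaction run forwards and the methyl member's run backwards.

From electronic energy to free energy, +18.7 kcal/mol is the shift of the methyl member's reaction energy and +20.0 kcal/mol that of the isopropyl member's; with its sign, the difference is +0.9 kcal/mol before and +2.2 kcal/mol after the change, 1.3 kcal/mol apart.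

Within the class (178 counted pairs from 125 reactions), by size, reaction energies shift by 18.7 kcal/mol in the median and differences change by 0.3 kcal/mol; eight in ten differences change by no more than 0.7 kcal/mol; for the 124 pairs that can be ranked in electronic energy, the ranking in free energy is the same in 109, reversed in none and too close to call in 15; the pairs counted for the class include this pair.

On a further pair from this class, take the difference as it stands in electronic energy and use that value in free energy: eight pairs out of ten stay within 0.7 kcal/mol; in 109 of the 124 ranked pairs the lower member stays the same; one reaction energy alone shifts by 18.7 kcal/mol in the median, at least double the 0.3 kcal/mol of a difference; what is measured is the change of the kind of energy, not the error of the harmonic treatment.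

Held against that rule, this pair's difference changes by 1.3 kcal/mol, outside the rule's 0.7 kcal/mol; the call is too close in electronic energy; in free energy the lower reaction energy belongs to the methyl member.

How often such an estimate holds was counted on some computed cases of the class; for further cases it may hold less often.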